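`CCC[C:9]#[N+:4][S-:2].C[CH:8]=[CH2:3]`

Before any energy, look at what the structures carry. A propyl group sits on C9, which is triply bonded to N4. N4 bears a formal plus charge and is bonded to S2, which bears a formal minus charge. In the alkene, a methyl group sits on C8, while C3 is a bare methylene end. The step as drawn is `CCC[C:9]#[N+:4][S-:2].C[CH:8]=[CH2:3]>>CCC[C:9]1=[N:4][S:2][C@@H:8](C)[CH2:3]1`.

As drawn, from left to right, this step is a 1,3-dipolar cycloaddition of a nitrile sulfide to an alkene.

What has to change? Two bonds must form, C9-C3 and S2-C8, and C3-C8 drops to a single bond while C9-N4 drops to a double bond. The product holds a five-membered ring.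

What could one say about the energy from these drawings alone? The forecaster reasoned that the weak sulfur-nitrogen pi system of the unstable dipole would lower the barrier. It expected a large energy release too, since two strong sigma bonds would replace one alkene pi bond and what it mistook for a weak sulfur pi bond, which as drawn is a pi bond of the C9-N4 triple bond. The forecaster judged the propyl and methyl groups nearly neutral. From the structures one would expect a low barrier and a strongly downhill step.

How high is the climb, then? A height means nothing until its terms are fixed, and what follows is electronic energy at ωB97M-V/def2-TZVP on geometries from B3LYP-D3(BJ)/def2-SVP in the gas phase wherever nothing else is named, with each barrier counted from the separated molecules. The calculation arrives at a barrier of 9.7 kcal/mol in electronic energy above the separated molecules at ωB97M-V/def2-TZVP//B3LYP-D3(BJ)/def2-SVP in the gas phase. The blind forecast of 9.0 kcal/mol for the barrier in electronic energy above the separated molecules at ωB97M-V/def2-TZVP//B3LYP-D3(BJ)/def2-SVP in the gas phase lies 0.7 kcal/mol under the calculated value and counts as a hit.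

A sceptic now asks where that height is counted from. The same saddle point also carries a barrier of 15.3 kcal/mol in electronic energy above the complex of the two partners at ωB97M-V/def2-TZVP//B3LYP-D3(BJ)/def2-SVP in the gas phase. How far apart do the two zeros lie? Counted from the complex of the two partners the barrier in electronic energy at B3LYP-D3(BJ)/def2-SVP in the gas phase is 7.1 kcal/mol higher than counted from the separated molecules. Keep basis-set superposition in mind: with a double-zeta basis, partners that sit close use each other's basis functions, so the complex and the saddle point both come out a few kcal/mol too low relative to the separated molecules.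

Does the height stay put when the structures are kept and the method is changed? Keeping the structures of the saddle point and of the minima on both sides as B3LYP-D3(BJ)/def2-SVP gave them, the barrier in electronic energy above the separated molecules in the gas phase is 4.7 kcal/mol at B3LYP-D3(BJ)/def2-SVP, 5.0 kcal/mol at B3LYP-D3(BJ)/6-31G(d), 7.3 kcal/mol at B3LYP-D3(BJ)/def2-TZVP, 8.5 kcal/mol at ωB97X-D/def2-SVP and 9.7 kcal/mol at ωB97M-V/def2-TZVP.

Each of these values can also be set against the level that produced the geometries. The smaller basis comes up for inspection here: going from B3LYP-D3(BJ)/def2-SVP to B3LYP-D3(BJ)/6-31G(d)//B3LYP-D3(BJ)/def2-SVP, in electronic energy in the gas phase, moves the barrier, counted from the separated molecules, by 0.3 kcal/mol, which counts as about the same. The next question concerns the triple-zeta basis: going from B3LYP-D3(BJ)/def2-SVP to B3LYP-D3(BJ)/def2-TZVP//B3LYP-D3(BJ)/def2-SVP, in electronic energy in the gas phase, raises the barrier, counted from the separated molecules, by 2.6 kcal/mol. The third concerns the functional: going from B3LYP-D3(BJ)/def2-SVP to ωB97X-D/def2-SVP//B3LYP-D3(BJ)/def2-SVP, in electronic energy in the gas phase, raises the barrier, counted from the separated molecules, by 3.8 kcal/mol.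

Where does the step lead? The path ends with a -44.9 kcal/mol reaction energy in electronic energy between the minima at the two ends of the path at ωB97M-V/def2-TZVP//B3LYP-D3(BJ)/def2-SVP in the gas phase. Beside it stands a -37.2 kcal/mol reaction energy in electronic energy between the minima at the two ends of the path at B3LYP-D3(BJ)/def2-SVP in the gas phase. The calculation finds a -50.6 kcal/mol reaction energy in electronic energy between the separate, relaxed molecules of the two sides at ωB97M-V/def2-TZVP//B3LYP-D3(BJ)/def2-SVP in the gas phase. The blind forecast of -55.0 kcal/mol for the reaction energy in electronic energy between the separate, relaxed molecules of the two sides at ωB97M-V/def2-TZVP//B3LYP-D3(BJ)/def2-SVP in the gas phase lies 4.4 kcal/mol under the calculated value.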